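`CC[C@@:5]1(c2ccccc2Cl)[CH2:3][C:9](=O)[O:1]1`

Start with C5, the carbon that matters most on paper. It carries an ethyl group and an ortho-chlorophenyl group, and it is bonded to both O1 and C3. C3 is a methylene that links C5 to C9, and C9 is the carbonyl carbon, bonded to O1. The reactant holds a four-membered lactone ring. Here is the reaction as drawn: `CC[C@@:5]1(c2ccccc2Cl)[CH2:3][C:9](=O)[O:1]1>>CC[C:5](c1ccccc1Cl)=[O:1].O=[C:9]=[CH2:3]`

The step drawn here, read from left to right, is a [2+2] cycloreversion of a beta-lactone to a ketene and a carbonyl compound.

Which bonds change? C3-C5 breaks and O1-C9 breaks. C5-O1 rises to a double bond, and C3-C9 rises to a double bond.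

What would you forecast from these structures alone? The forecaster reasoned that trading two sigma bonds for the weaker pi bonds of ketene and a ketone would leave the step uphill. It reasoned that ketene would be a poor sink. The conjugated aryl ketone was expected to ease that cost. The forecaster argued that the barrier should exceed the reaction energy, since two bonds break in a symmetry-disfavoured four-centre geometry. Tertiary, benzylic stabilisation at C5 was expected to bring the barrier down somewhat.

So how high is the climb? First, the convention: unless something else is named, an energy here is an electronic energy at ωB97M-V/def2-TZVP on geometries from B3LYP-D3(BJ)/def2-SVP in the gas phase, and a barrier is counted from the reactant at its lowest located minimum. The calculation finds a 57.3 kcal/mol barrier in electronic energy above the reactant at its lowest located minimum at ωB97M-V/def2-TZVP//B3LYP-D3(BJ)/def2-SVP in the gas phase. The blind forecast of 47.0 kcal/mol for the barrier in electronic energy above the reactant at its lowest located minimum at ωB97M-V/def2-TZVP//B3LYP-D3(BJ)/def2-SVP in the gas phase was 10.3 kcal/mol too low.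

Now walk through the kinds of energy for that same saddle point. Take in the zero-point energy and you have a 54.4 kcal/mol barrier in electronic energy with zero-point energy above the reactant at its lowest located minimum at ωB97M-V/def2-TZVP//B3LYP-D3(BJ)/def2-SVP in the gas phase. Enthalpy brings you to a 54.8 kcal/mol barrier in enthalpy above the reactant at its lowest located minimum at ωB97M-V/def2-TZVP//B3LYP-D3(BJ)/def2-SVP in the gas phase. Free energy then shows a 53.7 kcal/mol barrier in free energy (harmonic, 1 atm) above the reactant at its lowest located minimum at ωB97M-V/def2-TZVP//B3LYP-D3(BJ)/def2-SVP in the gas phase. Going from electronic energy to free energy (harmonic, 1 atm) at B3LYP-D3(BJ)/def2-SVP in the gas phase lowers the barrier, counted from the reactant at its lowest located minimum, by 3.5 kcal/mol. With the low modes treated separately, you reach a 54.0 kcal/mol barrier in free energy (low modes after Grimme, 1 atm) above the reactant at its lowest located minimum at ωB97M-V/def2-TZVP//B3LYP-D3(BJ)/def2-SVP in the gas phase.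

What about the standard state? A standard state is the reference pressure or concentration at which each species is counted when a free energy is quoted, and for dissolved species that reference is a fixed concentration. Switch to that reference and you read a 53.7 kcal/mol barrier in free energy (harmonic, 1 M) above the reactant at its lowest located minimum at ωB97M-V/def2-TZVP//B3LYP-D3(BJ)/def2-SVP in the gas phase. The low-mode treatment on that same footing has a 54.0 kcal/mol barrier in free energy (low modes after Grimme, 1 M) above the reactant at its lowest located minimum at ωB97M-V/def2-TZVP//B3LYP-D3(BJ)/def2-SVP in the gas phase.

Now keep the geometries and change the method. The barrier in electronic energy above the reactant at its lowest located minimum in the gas phase, always with the saddle point and the minima on both sides as optimised at B3LYP-D3(BJ)/def2-SVP, comes to 51.0 kcal/mol at B3LYP-D3(BJ)/def2-SVP, 56.3 kcal/mol at M06-2X/def2-TZVP, 58.4 kcal/mol at ωB97X-D/6-311+G(d,p), 58.0 kcal/mol at ωB97X-D/def2-TZVP and 57.3 kcal/mol at ωB97M-V/def2-TZVP. How far does each method stand from the geometry's own? In electronic energy in the gas phase, the change from B3LYP-D3(BJ)/def2-SVP to M06-2X/def2-TZVP//B3LYP-D3(BJ)/def2-SVP raises the barrier, counted from the reactant at its lowest located minimum, by 5.4 kcal/mol. Next, in electronic energy in the gas phase, the change from B3LYP-D3(BJ)/def2-SVP to ωB97X-D/6-311+G(d,p)//B3LYP-D3(BJ)/def2-SVP raises the barrier, counted from the reactant at its lowest located minimum, by 7.5 kcal/mol. Then, in electronic energy in the gas phase, the change from B3LYP-D3(BJ)/def2-SVP to ωB97X-D/def2-TZVP//B3LYP-D3(BJ)/def2-SVP raises the barrier, counted from the reactant at its lowest located minimum, by 7.1 kcal/mol.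

Where does the step lead? The path closes with a 28.2 kcal/mol reaction energy in electronic energy between the minima at the two ends of the path at ωB97M-V/def2-TZVP//B3LYP-D3(BJ)/def2-SVP in the gas phase. Its ends also show a 26.0 kcal/mol reaction energy in electronic energy between the minima at the two ends of the path at B3LYP-D3(BJ)/def2-SVP in the gas phase. The whole step carries a 32.6 kcal/mol reaction energy in electronic energy between the separate, relaxed molecules of the two sides at ωB97M-V/def2-TZVP//B3LYP-D3(BJ)/def2-SVP in the gas phase. The blind forecast of 18.0 kcal/mol for the reaction energy in electronic energy between the separate, relaxed molecules of the two sides at ωB97M-V/def2-TZVP//B3LYP-D3(BJ)/def2-SVP in the gas phase was 14.6 kcal/mol too low.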